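Groups first, straight off the drawing of `COC[C:9](=[CH2:2])[CH2:4][S@+:3](C)[CH2-:5]>>COC[C:9]([CH2:2][CH2:5][S:3]C)=[CH2:4]`: a methoxymethyl group sits on C9, and a methyl group sits on S3. As drawn, from left to right, this step is a [2,3]-sigmatropic rearrangement of an allylic sulfonium or ammonium ylide. On the left stands the ylide: S3 has the formal plus charge and is bonded to three carbons, namely the methyl carbon, C4 and C5. C5 is a methylene carbon with the formal minus charge. C9 has a double bond to the terminal methylene C2 and a single bond to the methylene C4. On the right stands an open-chain methyl thioether with a terminal alkene and no formal charges. New on the product side is C2-C5, which joins the alkene end of the reactant to the ylide carbon. Gone is C4-S3. C9-C4 rises to a double bond, and C2-C9 drops to a single bond. In the product, C4 is the terminal methylene, and C2 and C5 form a two-carbon chain between C9 and S3. Reaction energies are differences between the reactant and the product, each at its lowest located minimum; the two levels differ in how the energy is computed, not in the structures: the geometries are those of B3LYP-D3(BJ)/def2-SVP; the energies are electronic, in the gas phase. This step's reaction energy reads -55.4 kcal/mol at B3LYP-D3(BJ)/def2-SVP and -49.7 kcal/mol at B3LYP-D3(BJ)/def2-TZVP: a shift of +5.7 kcal/mol. In this class, with 43 steps counted, the same change of level shifts the reaction energy by +5.6 kcal/mol in the median, by +1.6 kcal/mol to +6.2 kcal/mol in eight of ten; among those counted, this step lies inside that span. Given a further step of the class, the class's rule gives that step's reaction energy at B3LYP-D3(BJ)/def2-TZVP as the one at B3LYP-D3(BJ)/def2-SVP plus 5.6 kcal/mol, give or take 4.0 kcal/mol (how far that span reaches from its median); such a margin covers the move from one level to the other and says nothing of the error left at the second. This step by the rule: -55.4 kcal/mol plus 5.6 kcal/mol comes to -49.8 kcal/mol; the calculation at B3LYP-D3(BJ)/def2-TZVP has -49.7 kcal/mol, a gap of 0.1 kcal/mol, inside the margin.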